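The bonds that have to be made and broken are those between the labelled atoms of `CC[C:2]1=[C:7](Cl)[C:1](=[O:5])[C:10](=[O:3])[O:4]1>>CC[C:2]([C:7](Cl)=[C:1]=[O:5])=[O:4].[C-:10]#[O+:3]`. As drawn, from left to right, this step is a loss of carbon monoxide from a furan-2,3-dione to an alpha-oxoketene.

The reactant `CC[C:2]1=[C:7](Cl)[C:1](=[O:5])[C:10](=[O:3])[O:4]1` is a single neutral molecule with one five-membered ring of four carbons and one oxygen: O4, C2, C7, C1 and C10 in that order around the ring. C2 and C7 share the ring's carbon-carbon double bond. C2 bears an ethyl group and is joined to the ring oxygen O4, and C7 bears a chlorine atom. C1 is a ketone carbon carrying O5. C10 is a carbonyl carbon carrying O3 and is joined to O4. C1 and C10 are bonded to each other, which places two carbonyl groups on neighbouring ring atoms.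

Two bonds break, O4-C10 and C10-C1, and both belong to C10. The ring opens at these two places, and C10 leaves with O3 as a separate molecule, `[C-:10]#[O+:3]`. No bond forms between atoms that are apart in the reactant: the remaining changes lie in bonds already drawn. C10-O3 rises to a triple bond, and the drawn structure places a negative formal charge on C10 and a positive one on O3. O4-C2 rises to a double bond, C7-C2 drops to a single bond, and C1-C7 rises to a double bond. The open-chain product `CC[C:2](=[O:4])[C:7](Cl)=[C:1]=[O:5]` has two new groups: a ketone at C2, which bears the ethyl group, and a ketene unit running from C7 through C1 to O5, with the chlorine atom on C7.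

Both barriers count from the reactant at its lowest located minimum, at B3LYP-D3(BJ)/def2-SVP, with geometries and harmonic frequencies of that level, as an ideal gas at 298.15 K and 1 atm; in this class one molecule passes through the saddle point. A Gibbs free energy of activation adds to the electronic barrier the changes in zero-point energy, thermal enthalpy and, times minus the temperature, entropy. In electronic energy 30.9 kcal/mol, in free energy 27.3 kcal/mol: this reaction's correction comes to -3.6 kcal/mol. One molecule keeps its translation and nearly all its rotation: the entropy term alone comes to -1.6 kcal/mol. 313 reactions counted for the class: a median correction of -4.0 kcal/mol, four in five between -4.5 kcal/mol and -3.2 kcal/mol; here it lies inside that range. A margin of 0.8 kcal/mol around the electronic barrier less 4.0 kcal/mol took in at least four in five of these reactions: keep it for a further reaction. For this reaction the median correction gives 26.9 kcal/mol, the computed barrier 27.3 kcal/mol: a gap of 0.4 kcal/mol, inside the margin.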